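`CCC/[N:9]=[C:6](\C)[CH:8]=[C:1](C)[CH3:4]>>CCC[NH:9]/[C:6](C)=[CH:8]\[C:1](C)=[CH2:4]`

`C[C:1]([CH3:4])=[CH:8]/[C:6](C)=[N:9]/c1ccccc1>>C[C:1](=[CH2:4])/[CH:8]=[C:6](/C)[NH:9]c1ccccc1`

The two reactions drawn here belong to one class: read from left to right, each is a [1,5] sigmatropic shift of hydrogen from a methyl group, cis to the imine carbon and facing the lone pair of nitrogen, to the nitrogen of a 1-azadiene, giving a dienamine.

The single change between the two structures is the group on N9: a propyl group in the propyl member, a phenyl ring in the phenyl member. Everything else is drawn alike. In each reactant, N9 is double-bonded to C6, which carries a methyl group and is joined to C8; C8 is double-bonded to C1, and C1 carries two methyl groups, one of which is the C4 methyl that holds H4. The reacting chain runs N9, C6, C8, C1, C4. In both members the H4-N9 bond forms and the H4-C4 bond breaks. C6-N9 drops to a single bond, C8-C6 rises to a double bond, C1-C8 drops to a single bond, and C4-C1 rises to a double bond. The varied group stands directly on N9, an atom that gains a bond, attached through a chain carbon in the propyl member and through a ring carbon in the phenyl member. Each product is a dienamine in which N9 bears the former H4, the varied group and C6, and C4 is a methylene end.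

A gap is called only where it is larger than 1.0 kcal/mol; a barrier means, for both members, the height above the reactant at its lowest located minimum; all barriers here are electronic energies from one level, B3LYP-D3(BJ)/def2-SVP; one set of geometries, from the gas phase, serves both media.

The barriers in the gas phase are 23.6 kcal/mol for the propyl member and 24.7 kcal/mol for the phenyl member: the propyl member has the lower barrier, by 1.1 kcal/mol.

In a conductor-like polarizable continuum model of acetonitrile the barrier is 23.7 kcal/mol for the propyl member and 25.1 kcal/mol for the phenyl member: the propyl member has the lower barrier, by 1.4 kcal/mol.

Between the gas phase and the conductor-like model of acetonitrile the two barriers move by +0.1 kcal/mol (the propyl member) and +0.4 kcal/mol (the phenyl member): the gap (the phenyl member's barrier less the propyl member's) goes from +1.1 kcal/mol to +1.4 kcal/mol and so moves by 0.3 kcal/mol.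

Over 188 counted pairs, made of 146 reactions of this class, 0.5 kcal/mol is the median size of a barrier's move and 0.4 kcal/mol that of a gap's; eight of ten gaps move by 0.9 kcal/mol or less; 106 of the pairs have a gap that is called in the gas phase: in the conductor-like model of acetonitrile the order is kept in 99 of these, turned round in none and too close to call in 7; this pair is among those counted.

Turning to a further pair of the class, carry the gap over from the gas phase to the conductor-like model of acetonitrile unchanged and allow 0.9 kcal/mol, which covers eight cases of ten; a single barrier moves further, though by less than twice as much: 0.5 kcal/mol in the median against 0.4 kcal/mol; these numbers are on the change of medium alone, not on how true the continuum model is.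

Worked on this pair: a move of 0.3 kcal/mol, within the allowance of 0.9 kcal/mol; the order of the two holds, with the propyl member the lower in the gas phase as in the conductor-like model of acetonitrile.

How often such an estimate holds was counted on some computed cases of the class; for further cases it may hold less often.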